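Which bonds have to be made and broken in `C=C(C)N[C:4](O)=[O:2].[H][H]>>C=C(C)N[CH:4](O)[OH:2]`, and what does the barrier of this step say for a further step of its kind? In this step, as in every member of its class, a carbon-hydrogen bond forms, a hydrogen-oxygen bond forms, a hydrogen-hydrogen bond breaks and a carbon-oxygen double bond becomes a single bond; the members are steps that start from two molecules, all from a public data set and recomputed here. Membership goes by the changing bonds and by which of them share an atom, not by what else the molecules bear; the largest member has 9 non-hydrogen atoms. C4-Ha and O2-Hb are the two bonds to be made, Hb-Ha is the bond to be broken, and C4-O2 drops to a single bond. One reactant, `C=C(C)N[C:4](=[O:2])O`, is a carbamic acid. Its carbon C4 is the carbonyl carbon and bears three atoms: the carbonyl oxygen O2, the oxygen of a hydroxyl group and a nitrogen. That nitrogen carries one hydrogen and an isopropenyl group: a carbon holding a methyl group and, by a carbon-carbon double bond, a terminal methylene. The other reactant, `[H][H]`, is the hydrogen molecule, and its two atoms Ha and Hb are bonded to each other alone. The reacting atoms are C4, O2, Hb and Ha, and at the saddle point they form a ring of four atoms. In the product, `C=C(C)N[CH:4](O)[OH:2]`, C4 is a saturated carbon bearing Ha, the nitrogen and two hydroxyl groups, the new one made of O2 and Hb. One level throughout, B3LYP-D3(BJ)/def2-SVP, geometries and harmonic frequencies included; 298.15 K, ideal gases at 1 atm each; in this class two molecules meet at the saddle point; each barrier is taken from the separated molecules. A free energy of activation holds more than the electronic barrier: the changes in zero-point energy and thermal enthalpy, and the entropy change times minus the temperature. This step has an electronic barrier of 68.7 kcal/mol; in free energy it stands at 77.0 kcal/mol: a correction of +8.3 kcal/mol. Two molecules become one unit at the saddle point, so free motion turns into vibration: the entropy term alone comes to +8.6 kcal/mol. +8.9 kcal/mol is the median correction over 44 of the class's steps, and +8.0 kcal/mol to +10.2 kcal/mol holds four in five of them; the step told here lies inside that range. On a further step of the class add 8.9 kcal/mol to the electronic barrier and keep a margin of 1.3 kcal/mol: that held in at least four of five counted steps. The rule's answer for this step is 77.6 kcal/mol, the calculated barrier 77.0 kcal/mol; they part by 0.6 kcal/mol: inside the margin.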